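Which bonds change in this step, and how far does its barrier depend on the way it is calculated?

The groups on and next to the reacting atoms can be read off the drawing: `CC(C)/[C:6](=[CH:10]/[CH-:5][N+:7](C)=[CH2:3])[CH3:4]>>CC(C)[C:6](/[CH:10]=[CH:5]\[N:7](C)[CH3:3])=[CH2:4]`. The step drawn here, read from left to right, is a [1,6] shift of hydrogen from a methyl group, cis to the dipole on the far carbon of the vinyl group, to the methylene end of a vinyl azomethine ylide, giving an N-methyl-1-aminodiene.

In the reactant, N7 carries a formal positive charge and C5 a formal negative charge. N7 bears a methyl group, is bonded to C5, and is joined to the methylene carbon C3 by a double bond. C5 carries one hydrogen and is linked to C10, which is doubly bonded to C6. C6 bears an isopropyl group and the methyl carbon C4, and C4 holds the migrating hydrogen H4.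

Now the changes between these named atoms. H4-C3 forms and H4-C4 breaks. C4-C6 rises to a double bond, and C10-C5 rises to a double bond. C6-C10 drops to a single bond, and N7-C3 drops to a single bond. The product is neutral: N7 now bears two methyl groups, and C4 is a methylene end on C6.

Geometries from B3LYP-D3(BJ)/def2-SVP; on them electronic energies in the gas phase, barriers from the reactant at its lowest located minimum. -1.3 kcal/mol: by so much this step's barrier moves from M06-2X/def2-TZVP, 8.0 kcal/mol, to ωB97M-V/def2-TZVP, 6.7 kcal/mol. In its class, 127 steps computed alike, the same change comes to -0.6 kcal/mol in the median and to between -1.2 kcal/mol and 0.0 kcal/mol in eight of ten: this step lies under the lower end of that span. For a next step computed alike, put the ωB97M-V/def2-TZVP barrier at the M06-2X/def2-TZVP barrier plus the class's median, allowance 0.6 kcal/mol: no fewer than eight of ten counted steps lay within the allowance. Before anything is added, this step's two barriers stand 1.3 kcal/mol apart; the sum with the median, 7.4 kcal/mol, is 0.7 kcal/mol off, outside the allowance. This step is not among the 127 steps counted.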